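`CCO[C:1]1=[CH:7][C:4](=O)[C@H:6]1C#N`

Notes to self on the four-membered ring with the ethoxy and cyano groups.

C1 carries the ethoxy group through its oxygen, and C6 carries the cyano group and one hydrogen. C1 and C6 are neighbours in the ring. C4 is the carbonyl carbon, bonded to C6 on one side and to C7 on the other. C7 carries one hydrogen and is joined to C1 by the ring double bond. The ring as drawn has four members, all carbon, and the drawing of the reactant with its labels is `CCO[C:1]1=[CH:7][C:4](=O)[C@H:6]1C#N`.

Drawn out, the whole step is `CCO[C:1]1=[CH:7][C:4](=O)[C@H:6]1C#N>>CCO/[C:1]([CH:7]=[C:4]=O)=[CH:6]\C#N`.

The step drawn here, read from left to right, is an electrocyclic ring opening of a cyclobutenone to a vinylketene.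

Now read the two sides against each other, atom by atom. C4-C6 breaks. C4-C7 rises to a double bond, C1-C6 rises to a double bond, and C7-C1 drops to a single bond. That makes one bond lost and three bonds that change their order. The substituents stay where they were: C1 keeps the ethoxy group, C6 keeps the cyano group and its hydrogen, and C7 keeps its hydrogen. C4 keeps its oxygen. In the open form `CCO/[C:1]([CH:7]=[C:4]=O)=[CH:6]\C#N`, C1 has three neighbours, namely the ethoxy oxygen, C7 and C6, while C4 has two, namely C7 and the oxygen. The chain now runs from C1 through C7 and C4 to that oxygen.

What would one expect from the drawing alone? The forecaster pictured a redistribution of pi electrons with a conrotatory twist of the two termini. That motion should pass through a single saddle point with no intermediate on the way. The forecaster reasoned that the ethoxy group on C1 would help delocalize charge building at the transition state and would lower the barrier somewhat. It thought that the cyano group on C6 would rotate outward and would offer only mild help. The cost of the climb should come from a bond breaking with no compensating bond formation. The transition state should lie roughly midway, with C4-C6 stretched and the twist partly complete.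

Now for the path itself, from the reactant end onward. The level is B3LYP-D3(BJ)/def2-SVP in the gas phase and the energies are given in electronic energy, unless something else is named; a barrier is counted from the minimum at the reactant end of the path. The bond orders are of Wiberg's kind, in the IAO basis.

The bond to watch is C4-C6, the one that breaks. 4% into the stretch of the path in which the bonds change, the electronic energy at B3LYP-D3(BJ)/def2-SVP in the gas phase stands at 4.9 kcal/mol above the minimum at the reactant end of the path; C4-C6 is 1.70 Å long (bond order 0.77).

Next stop: the same bond, further up the climb. 49% into that stretch the energy stands at 13.3 kcal/mol; C4-C6 is 2.06 Å long (bond order 0.47).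

How far along the stretch does this bond reach the midpoint of its change? C4-C6 reaches half of its change at 53% of the stretch of the path in which the bonds change.

And where does the transition state lie on that stretch? The transition state comes at 60% of that stretch. On where the saddle point sits, the blind forecast that the transition state would be central holds: judged by how far the bond changes have come, the transition state is central.

Does the path break up into separate stages? The forecast that the path would run in one stage holds: along the path the bonds change in one stage.

How high is the top of the climb? The climb comes out as a 14.1 kcal/mol barrier in electronic energy above the minimum at the reactant end of the path at B3LYP-D3(BJ)/def2-SVP in the gas phase. Right beside it stands a 17.8 kcal/mol barrier in electronic energy above the minimum at the reactant end of the path at ωB97M-V/def2-TZVP//B3LYP-D3(BJ)/def2-SVP in the gas phase. For the height, the blind forecast of 27.0 kcal/mol for the barrier in electronic energy above the minimum at the reactant end of the path at B3LYP-D3(BJ)/def2-SVP in the gas phase came out 12.9 kcal/mol too high.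

Back to the breaking bond, now beyond the saddle point, and to the energy there. 74% into the stretch of the path in which the bonds change, the electronic energy at B3LYP-D3(BJ)/def2-SVP in the gas phase stands at 12.5 kcal/mol above the minimum at the reactant end of the path; C4-C6 is 2.30 Å long (bond order 0.21). At 74% of that stretch the path is not yet at its end: the energy there lies 15.8 kcal/mol above the minimum at the product end of the path. The calculation gives a reaction energy of -3.3 kcal/mol in electronic energy between the minima at the two ends of the path at B3LYP-D3(BJ)/def2-SVP in the gas phase.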